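The forecaster had the drawn structures, the list of bonds that change, the level and the medium, and not one number from the calculation. On the page the step reads `C[N:8](C)[CH3:9].N/[CH:6]=[N:2]\O>>C[N:8](C)[C@H:6](N)[N:2](O)[CH3:9]`. Partner A is `N/[CH:6]=[N:2]\O`, which bears N2 and C6, and partner B is `C[N:8](C)[CH3:9]`, which bears N8 and C9. Partner B is a nitrogen, N8, carrying three methyl groups, and one of those methyl groups, C9, is the one on the move. Partner A has a carbon-nitrogen double bond, C6-N2, with an amino group and a hydrogen on C6 and a hydroxyl group on N2. In the step N8-C6 forms, C9-N2 forms, C9-N8 breaks, and C6-N2 drops to a single bond. The product carries all of this in one molecule: C6 holds the dimethylamino group, the amino group and N2, while N2 holds C9 and the hydroxyl group. The four atoms N8, C6, N2 and C9 make up the ring at the transition state.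

The forecaster reasoned that a methyl carbon partly bonded to two nitrogens at once would be costly. It thought a ring of four atoms would add to that cost, since the straight line wanted for such a transfer could not be had. The forecaster judged that the hydroxyl group would make N2 a poorer receiver of the methyl group. The amino group on C6 was thought to make that carbon a poorer target for N8. The forecaster concluded that the barrier would stand well above those of ordinary additions. For the lengths, the forecaster pictured both partial bonds to the methyl carbon as stretched in mid-transfer. It reasoned that N8-C6 would be a more ordinary addition already advanced at the saddle point, and it expected that bond to be shorter than C9-N2. The forecaster argued that bonds of similar type were being broken and formed, so the overall energy change should be small. The transition state should then sit roughly midway between reactant and product.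

Now to the structure itself, beginning with the new bond to C6. The optimised saddle point has N8-C6 measuring 1.51 Å at the transition state. The forecast of 1.95 Å for N8-C6 is 0.44 Å longer than the calculated value. In the product this bond comes to N8-C6 measuring 1.44 Å at the product end of the path.

The methyl group's new bond to N2 is the next distance to look at. At the saddle point the calculation has C9-N2 measuring 2.25 Å at the transition state. The forecast of 2.10 Å for C9-N2 is 0.15 Å shorter than the calculated value and counts as a hit. The finished bond stands at C9-N2 measuring 1.45 Å at the product end of the path. The bond being given up goes from C9-N8 measuring 1.45 Å at the reactant end of the path to C9-N8 measuring 1.99 Å at the transition state.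

Distances alone make a poor ruler for three different bonds, and a chemist wants to know how far each has come. Bond orders are Wiberg bond orders in the IAO basis and charges are IAO charges, at B3LYP-D3(BJ)/def2-SVP. The saddle point carries an N8-C6 bond order of 0.87 at the transition state, a C9-N2 bond order of 0.40 and a C9-N8 bond order of 0.47. The link between C6 and N2 has a C6-N2 bond order of 1.06. N8-C6 stands at 86% of its change in bond order, and C9-N2 stands at 39% of its change in bond order. C9-N8 stands at 54% of its change in bond order. On average the three forming and breaking bonds stand at 60% of their change in bond order, with a synchronicity of 0.78 at the transition state.

Now the place of the saddle point between reactants and product. The blind forecast that the transition state would be central holds: the transition state is central. The path runs in one stage, and along the path N8-C6 changes before C9-N2.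

Next come the charges, each beside its value in the reactants. The carbon under attack moves from a charge of 0.11 e on C6 at the reactant end of the path to a charge of 0.20 e on C6 at the transition state. On the nitrogen giving up the methyl group the move is from a charge of -0.23 e on N8 at the reactant end of the path to a charge of -0.08 e on N8 at the transition state. The receiving nitrogen goes from a charge of -0.22 e on N2 at the reactant end of the path to a charge of -0.38 e on N2 at the transition state. Partner B has given up 0.28 e of charge at the transition state, and partner A has taken up 0.28 e of charge at the transition state. On the orbitals, the gap from the HOMO of partner B to the LUMO of partner A at B3LYP-D3(BJ)/def2-SVP, 6.8 eV, is smaller than the gap from the HOMO of partner A to the LUMO of partner B at B3LYP-D3(BJ)/def2-SVP, 7.2 eV.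

That leaves the price of the step, the part anyone planning a reaction looks at. The level is ωB97M-V/def2-TZVP//B3LYP-D3(BJ)/def2-SVP in the gas phase and the energies are given in electronic energy, unless something else is named; a barrier is counted from the separated molecules. Partner A asks for 49.9 kcal/mol of electronic energy to distort partner A into its transition-state shape at B3LYP-D3(BJ)/def2-SVP in the gas phase. Partner B asks for 52.0 kcal/mol of electronic energy to distort partner B into its transition-state shape at B3LYP-D3(BJ)/def2-SVP in the gas phase. Against these stands an electronic interaction energy of -26.6 kcal/mol between the two distorted partners at the transition state at B3LYP-D3(BJ)/def2-SVP in the gas phase.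

Then the height of the climb. One figure for it is a 75.4 kcal/mol barrier in electronic energy above the separated molecules at B3LYP-D3(BJ)/def2-SVP in the gas phase. The reference figure is a 79.3 kcal/mol barrier in electronic energy above the separated molecules at ωB97M-V/def2-TZVP//B3LYP-D3(BJ)/def2-SVP in the gas phase. The blind forecast of 50.0 kcal/mol for the barrier in electronic energy above the separated molecules at ωB97M-V/def2-TZVP//B3LYP-D3(BJ)/def2-SVP in the gas phase lies 29.3 kcal/mol under the calculated value.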